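In `C[CH-:8]/[NH+:6]=[CH:3]/O.C[CH3:7]>>C[CH:8]([NH:6][CH2:3]O)[CH2:7]C`, the bonds to be made are C8-C7 and C3-H7, and the bond to be broken is C7-H7. A carbon-carbon bond forms, a carbon-hydrogen bond forms, a carbon-hydrogen bond breaks and a carbon-nitrogen double bond becomes a single bond: this step and the other members of its class, steps that start from two molecules, taken from a public data set and computed anew, share this pattern of bonds. The sorting looks at the changing bonds and at which of them share an atom, at nothing beyond in the molecules; the members hold up to 10 non-hydrogen atoms.

What are the two molecules? One is an open chain built on three atoms in a row, C8, N6 and C3, and it is drawn with two formal charges. The other is ethane, which carries no charge.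

What sits at the reacting atoms of the chain? C8 bears the formal negative charge, a methyl group and one hydrogen. N6 bears the formal positive charge and one hydrogen, and a double bond joins it to C3. C3 bears a hydroxyl group and one hydrogen.

What sits at the reacting atoms of ethane? C7 bears a methyl group and three hydrogens, and H7 is one of those three.

What is new in the product? Ethane is split across the ends of the chain. The new C8-C7 bond gives C8 an ethyl group, and the new C3-H7 bond gives C3 a second hydrogen. N6 now has single bonds to both carbons, and the product is drawn neutral, with both formal charges gone.

Gas phase, electronic energies, barriers from the separated molecules; the geometries come from B3LYP-D3(BJ)/def2-SVP. 36.0 kcal/mol at M06-2X/def2-TZVP, 34.8 kcal/mol at ωB97M-V/def2-TZVP: this step's barrier moves by -1.2 kcal/mol between the two. For that change the class's median is -1.2 kcal/mol over 78 steps computed alike; eight of ten lie between -1.8 kcal/mol and -0.5 kcal/mol; this step lies inside that span. For a next step of this class computed alike, add the class's median to its barrier at M06-2X/def2-TZVP and allow 0.7 kcal/mol either way for the barrier at ωB97M-V/def2-TZVP: it held in eight of ten or more of these steps. On this step itself the barrier at M06-2X/def2-TZVP lies 1.2 kcal/mol from the one at ωB97M-V/def2-TZVP; the median added brings it to 34.8 kcal/mol, 0.0 kcal/mol away: within the allowance. The 78 steps counted include this step.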